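The forecaster had before it the two drawn structures, the list of bonds that change, and the level and medium of the calculation to come; it had no geometry of the saddle point and no energy. The step is `C[C:6]1(/[N:9]=[CH:5]/O)O[NH:3]1>>C[C:6]1=[N:9][CH:5](O)[NH:3]O1`. In the reactant `C[C:6]1(/[N:9]=[CH:5]/O)[NH:3]O1`, C6 belongs to a three-membered ring with N3 and an oxygen atom, and it carries a methyl group and the nitrogen N9, which is drawn with a double bond to C5. C5 bears a hydroxyl group. In the product `C[C:6]1=[N:9][CH:5](O)[NH:3]O1` the ring has five members: C6, N9, C5, N3 and the oxygen atom. Between the two pictures N3-C6 breaks and C5-N3 forms. C6-N9 rises to a double bond, and C5-N9 drops to a single bond. The four reacting atoms make up a four-membered ring at the transition state.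

From these structures the forecaster reasoned that the lone pair of N3 would attack C5 while the small ring opened. It reasoned that the electrons of the breaking bond would go into the new double bond, with N9 as the relay. The forecaster thought the bond of the small ring to be weak, and it expected that bond to give way readily while the new bond was still long. Both bonds were expected to be partly developed at the transition state. The forecaster argued that a release of energy on opening the small ring should pull the transition state toward the reactant side. It also argued that bending the imine toward N3 and shifting the double bond should keep it near the middle, and its guess was a central transition state. For the barrier the forecaster expected a value well under that of an unassisted shift of the same kind.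

Now to the saddle point itself. The geometry there shows lengths of 2.04 Å for N3-C6 and 2.35 Å for C5-N3 at the transition state. A note on the electronic quantities used below: the bond orders are of Wiberg's kind, in the IAO basis and the charges are IAO charges, at B3LYP-D3(BJ)/def2-SVP on the data set's geometries. For the breaking bond and the forming bond, the analysis gives a bond order of 0.29 for N3-C6 at the transition state and a bond order of 0.32 for C5-N3. The two bonds to N9 come out with a bond order of 1.44 for C6-N9 and a bond order of 1.36 for C5-N9. On how far each has come: N3-C6 stands at 71% of its change in bond order, and C5-N3 stands at 31% of its change in bond order. The comparison of the two is plain: at the transition state, N3-C6 is further along than C5-N3. For the pair as a whole, on average the two forming and breaking bonds stand at 51% of their change in bond order at the transition state. The charges at the three atoms between which the nitrogen changes place are given as C6 with a charge of 0.47 e, C5 with a charge of 0.30 e and N3 with a charge of -0.47 e.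

The question of height needs a convention: unless something else is named, an energy here is an electronic energy at B3LYP-D3/TZVP in the gas phase, and a barrier is counted from the reactant as the data set optimised it on its own. The saddle point and the energies, at B3LYP-D3/TZVP, come from the RGD1 data set, which assigned the saddle point to this reaction with a trained classifier and reports no path followed from it at a DFT level; ours, on the data set's geometries, are the bond orders and charges, at B3LYP-D3(BJ)/def2-SVP. The data set lists this step in the opposite direction: the side told here as the reactant is the one that it lists as the product, and the barrier told here is counted from the data set's own energies of the saddle point and of that side. What is shown, then, is a set of stationary pictures and their energies. The calculation gives a 40.9 kcal/mol barrier in electronic energy at B3LYP-D3/TZVP in the gas phase (above the reactant as the data set optimised it on its own). For the balance between the two sides it gives a reaction energy in electronic energy at B3LYP-D3/TZVP in the gas phase (between the molecules of the two sides, each as the data set optimised it on its own) that comes to -21.0 kcal/mol. For the back reaction it gives a reverse barrier in electronic energy at B3LYP-D3/TZVP in the gas phase (above the product as the data set optimised it on its own) that comes to 61.9 kcal/mol.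

The items of the forecast can now be taken one at a time. On the position of the transition state: the blind forecast that the transition state would be central holds: the saddle point is central. On the breaking bond: the blind forecast of 1.95 Å for N3-C6 at the transition state is 0.09 Å shorter than the calculated value and counts as a hit. On the forming bond: the forecast of 2.05 Å for C5-N3 is 0.30 Å shorter than the calculated value. On the barrier: the blind forecast of 28.0 kcal/mol for the barrier in electronic energy at B3LYP-D3/TZVP in the gas phase (above the reactant as the data set optimised it on its own) lies 12.9 kcal/mol under the calculated value.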